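`CC[C:2]([CH:7]=[CH2:1])=[CH2:9].O=C/[CH:5]=[CH:8]/Cl`

Two carbon-carbon bonds have to be made in this step, C1-C8 and C9-C5, and none has to be broken outright. The diene `CC[C:2]([CH:7]=[CH2:1])=[CH2:9]` carries an ethyl group on C2 and offers its two methylene ends, C1 and C9. The other molecule, `O=C/[CH:5]=[CH:8]/Cl`, bears chlorine on C8 and the aldehyde group on C5. As the drawn structures show, C1-C7 drops to a single bond, C2-C9 drops to a single bond and C8-C5 drops to a single bond, while C7-C2 rises to a double bond. The product `CC[C:2]1=[CH:7][CH2:1][C@@H:8](Cl)[C@H:5](C=O)[CH2:9]1` is a cyclohexene in which the chlorine-bearing carbon and the aldehyde-bearing carbon are neighbours.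

At the saddle point the reacting atoms form a ring of six atoms, with the diene s-cis and the approach endo. This saddle point and the minima on both sides were optimised at B3LYP-D3(BJ)/def2-SVP in the gas phase; every other level discussed below is a single point on those geometries. Two questions remain open. How high is the barrier at the level of the geometries? What does each of the other three levels give for the same set of structures?

A convention is needed at this point: barriers are counted from the separated molecules; unless something else is named they are given in electronic energy, in the gas phase, at B3LYP-D3(BJ)/def2-SVP. The optimisation level itself yields a 9.3 kcal/mol barrier in electronic energy above the separated molecules at B3LYP-D3(BJ)/def2-SVP in the gas phase. The single point taken next in the series returns a 19.9 kcal/mol barrier in electronic energy above the separated molecules at B3LYP/def2-SVP//B3LYP-D3(BJ)/def2-SVP in the gas phase. The third level in the series delivers an 11.8 kcal/mol barrier in electronic energy above the separated molecules at M06-2X/6-31G(d)//B3LYP-D3(BJ)/def2-SVP in the gas phase. The fourth comes out as a 13.6 kcal/mol barrier in electronic energy above the separated molecules at ωB97X-D/def2-SVP//B3LYP-D3(BJ)/def2-SVP in the gas phase.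

The reaction energies are treated separately. For the level of the geometries the calculation finds a -47.5 kcal/mol reaction energy in electronic energy between the separate, relaxed molecules of the two sides at B3LYP-D3(BJ)/def2-SVP in the gas phase. The next entry is a -38.3 kcal/mol reaction energy in electronic energy between the separate, relaxed molecules of the two sides at B3LYP/def2-SVP//B3LYP-D3(BJ)/def2-SVP in the gas phase. Then comes a -53.0 kcal/mol reaction energy in electronic energy between the separate, relaxed molecules of the two sides at M06-2X/6-31G(d)//B3LYP-D3(BJ)/def2-SVP in the gas phase. The series closes with a -55.0 kcal/mol reaction energy in electronic energy between the separate, relaxed molecules of the two sides at ωB97X-D/def2-SVP//B3LYP-D3(BJ)/def2-SVP in the gas phase.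

What remains is the shift of the barrier against the level of the geometries, in the same order of levels. Set against B3LYP-D3(BJ)/def2-SVP, B3LYP/def2-SVP//B3LYP-D3(BJ)/def2-SVP raises the barrier, counted from the separated molecules, by 10.6 kcal/mol, both in electronic energy in the gas phase. Set against B3LYP-D3(BJ)/def2-SVP, M06-2X/6-31G(d)//B3LYP-D3(BJ)/def2-SVP raises the barrier, counted from the separated molecules, by 2.5 kcal/mol, both in electronic energy in the gas phase. Set against B3LYP-D3(BJ)/def2-SVP, ωB97X-D/def2-SVP//B3LYP-D3(BJ)/def2-SVP raises the barrier, counted from the separated molecules, by 4.3 kcal/mol, both in electronic energy in the gas phase.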